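Two bonds concern me in `c1c(ccc(c1)Cl)[C@H](C(NC1CCCC1)=O)N(Cc1cccs1)C(=O)[CH2:9][Cl:5].C([S-:2])C(=O)OC>>N(C(=O)[C@@H](c1ccc(Cl)cc1)N(C([CH2:9][S:2]CC(=O)OC)=O)Cc1sccc1)C1CCCC1.[Cl-:5]`: C9-S2 forms and C9-Cl5 breaks. The drawing shows a displacement of chloride from a chloroacetamide by a thiolate. I read the substrate next. C9 is a methylene carbon. It carries Cl5 and is bonded to an amide carbonyl carbon. That amide nitrogen bears a thiophene ring through a methylene group, and it also bears a stereocentre. The stereocentre holds a phenyl ring, with a chlorine opposite the ring's point of attachment, and a second amide, whose nitrogen bears a cyclopentyl ring. That ring chlorine is a different atom from Cl5, and no bond to it changes. Now the other partner. S2 carries the negative charge. It is bonded to a methylene carbon, and that carbon is bonded to a methyl ester group. So three atoms react: S2, C9 and Cl5.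

What do I need to settle? How do these three atoms line up? How long are the two bonds at the transition state? Which partner gives electrons? How high is the barrier?

I begin with the alignment. The computation gives S2-C9-Cl5 at 175° in the transition state.

Now the lengths. The substrate has C9-Cl5 at 1.82 Å in the path's first minimum. At the transition state I find lengths of 2.49 Å for C9-S2 and 2.19 Å for C9-Cl5 at the saddle. The product has C9-S2 of length 1.82 Å in the path's last minimum.

Lengths alone leave me short of a bonding measure, and I fix one now: GFN2-xTB yielded the Wiberg bond orders and the charges. I note a bond order of 0.37 for C9-S2 in the transition state and a bond order of 0.49 for C9-Cl5.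

Which partner gives electrons? The thioglycolate thiolate has given up charge at the transition state. The substrate has taken up charge at the transition state.

One question remains, the energy. I fix its terms: counting starts at the two partners' complex, with gas-phase electronic energy, if nothing else is said. Both geometries and energies were produced by OrbMol v2 (a neural network potential). For this step I get a barrier of 8.2 kcal/mol. The barrier is that of a single starting conformer. The potential approximates ωB97M-V/def2-TZVPD.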